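`F[C:8]1=[CH:3][CH2:5][N:9]=[N:4][C@H:6]1c1ccccc1`

Which bonds change in this fluorinated ring, and how high is the barrier for that change?

A phenyl group sits on C6 and a fluorine on its neighbour C8 in the step as drawn: `F[C:8]1=[CH:3][CH2:5][N:9]=[N:4][C@H:6]1c1ccccc1>>F/[C:8]([CH:3]=[CH2:5])=[CH:6]\c1ccccc1.[N:9]#[N:4]`. As drawn, from left to right, this step is a retro-Diels-Alder loss of dinitrogen from a 3,6-dihydropyridazine to a diene.

Let us go round the ring of the reactant, `F[C:8]1=[CH:3][CH2:5][N:9]=[N:4][C@H:6]1c1ccccc1`, slowly. It has six members, four carbons and two nitrogens, in the order C8, C3, C5, N9, N4, C6, with C6 bonded back to C8. Two double bonds are drawn in it, one between C8 and C3 and one between N9 and N4. C3 bears one hydrogen, and C8 bears the fluorine. C5 is a methylene carbon with two hydrogens. C6 bears one hydrogen beside its phenyl group and is the stereocentre of the ring. Each nitrogen is attached to one ring carbon: N9 to the methylene carbon C5, and N4 to the phenyl-bearing C6.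

Now the changes. Two bonds break, C5-N9 and C6-N4, and these are the two carbon-nitrogen bonds of the ring. N4-N9 rises to a triple bond, and the two nitrogens leave as dinitrogen, `N#N`. On the carbon side, C5-C3 rises to a double bond, C8-C6 rises to a double bond, and C3-C8 drops to a single bond. The carbons make up the open-chain diene `[CH2:5]=[CH:3]/[C:8](F)=[CH:6]/c1ccccc1`, with a methylene end at C5, the fluorine on C8, and hydrogen and phenyl on C6 at the other end.

Barriers from the reactant at its lowest located minimum, in electronic energy, in the gas phase, on geometries optimised at B3LYP-D3(BJ)/def2-SVP. Between B3LYP-D3(BJ)/def2-SVP and B3LYP-D3(BJ)/def2-TZVP this step's barrier moves by -0.9 kcal/mol: from 6.7 kcal/mol to 5.8 kcal/mol. For that change the class's median is -1.7 kcal/mol over 326 steps computed alike; eight of ten lie between -2.0 kcal/mol and -1.2 kcal/mol; this step lies over the upper end of that span. The barrier at B3LYP-D3(BJ)/def2-SVP with the class's median added came within 0.5 kcal/mol of the barrier at B3LYP-D3(BJ)/def2-TZVP in eight of ten or more of these steps: allow for as much on a next step of the class. For this step the sum did not come within the allowance: 5.0 kcal/mol, 0.8 kcal/mol from its barrier at B3LYP-D3(BJ)/def2-TZVP.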